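The drawing `FC(F)(F)[C:1]#[N+:6][O-:7].[CH2:5]=[S:4]>>FC(F)(F)[C:1]1=[N:6][O:7][CH2:5][S:4]1` places a trifluoromethyl group on C1, the carbon end of the nitrile oxide, while C5, the carbon of the thiocarbonyl group, carries two hydrogens and S4 carries no group at all. As drawn, from left to right, this step is a 1,3-dipolar cycloaddition of a nitrile oxide to a thiocarbonyl group. The left side holds two molecules. One is the nitrile oxide `[O-:7][N+:6]#[C:1]C(F)(F)F`, in which C1 is triply bonded to N6, N6 bears a formal positive charge and O7 bears a formal negative charge. The other is thioformaldehyde, `[CH2:5]=[S:4]`, with S4 doubly bonded to C5. The right side holds one uncharged molecule, `FC(F)(F)[C:1]1=[N:6][O:7][CH2:5][S:4]1`, a five-membered ring of C1, N6, O7, C5 and S4. Two new bonds appear there: C1-S4 forms between the nitrile oxide carbon and the sulfur, and O7-C5 forms between the oxygen and the methylene carbon. S4-C5 drops to a single bond. C1-N6 is drawn as a double bond in the ring. The comparison is of electronic energies in the gas phase; a reaction energy is the difference between the separate, relaxed molecules of the two sides; one set of geometries, optimised at B3LYP-D3(BJ)/def2-SVP, serves both levels. For this step the calculation gives a reaction energy of -53.2 kcal/mol at M06-2X/def2-TZVP and of -54.5 kcal/mol at ωB97M-V/def2-TZVP; that is a shift of -1.3 kcal/mol. Among the 71 steps counted for this class, the median shift is -3.2 kcal/mol, with eight of ten between -4.5 kcal/mol and -2.2 kcal/mol; among those counted, this step lies over that span. For a further step of this class, its reaction energy at M06-2X/def2-TZVP less 3.2 kcal/mol stands for the one at ωB97M-V/def2-TZVP, give or take 1.3 kcal/mol, that span's farthest reach from its median; it is the shift's spread that the margin measures: how near either level comes to the true value is another matter. On this step: -53.2 kcal/mol less 3.2 kcal/mol gives -56.4 kcal/mol; at ωB97M-V/def2-TZVP the calculation gives -54.5 kcal/mol; the difference, 1.9 kcal/mol, is outside the margin.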